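Which groups sit on or next to the reacting atoms in `COC(=O)[c:4]1c(=O)o[cH:1][cH:3][cH:5]1.C[C:2](C)=[CH2:7]>>COC(=O)[C@@:4]12C(=O)O[C@@H:1]([CH:3]=[CH:5]1)[C:2](C)(C)[CH2:7]2`? C4 carries the ester group and stands next to the ring carbonyl carbon. C1 carries one hydrogen and is bonded to the ring oxygen. C5 and C3, between them, carry one hydrogen each. On the alkene, C2 carries two methyl groups, and C7 is a methylene end.

As drawn, from left to right, this step is a Diels-Alder reaction of a 2-pyrone with an alkene.

Which atoms of the pyrone react? Its ring has six atoms. Four of them are the carbons that run in a row from C4 through C5 and C3 to C1, drawn with C4-C5 and C3-C1 as double bonds. The carbonyl carbon and the ring oxygen link C4 and C1 on the other side of the ring.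

Which new bonds join the two molecules? Two bonds form. C4-C7 joins the ester-bearing carbon to the methylene end of the alkene. C1-C2 joins the oxygen-bearing carbon to the carbon with the two methyl groups.

What becomes of the double bonds? C7-C2 drops to a single bond. In the pyrone, C4-C5 and C3-C1 each drop to a single bond, and C5-C3 rises to a double bond.

What is new in the product? A six-membered carbon ring runs through C4, C5, C3, C1, C2 and C7, and the carbonyl carbon and ring oxygen now bridge it from C4 to C1. C4 bears the ester group, the carbonyl carbon, C5 and C7, with no hydrogen. C1 keeps its hydrogen and its oxygen and gains C2 as a neighbour.

One level throughout, B3LYP-D3(BJ)/def2-SVP, geometries and harmonic frequencies included; 298.15 K, ideal gases at 1 atm each; in this class two molecules meet at the saddle point; each barrier is taken from the separated molecules.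

To the electronic barrier are added the changes in zero-point energy and thermal enthalpy and the entropy term, which is minus the temperature times the change in entropy.

This step has an electronic barrier of 16.7 kcal/mol; in free energy it stands at 32.0 kcal/mol: a correction of +15.3 kcal/mol.

The entropy term alone comes to +14.5 kcal/mol: at the saddle point two molecules move as one unit, and free motion has turned into vibration.

+15.5 kcal/mol is the median correction over 180 of the class's steps, and +14.8 kcal/mol to +16.3 kcal/mol holds four in five of them; the step told here lies inside that range.

Adding 15.5 kcal/mol to the electronic barrier of each of these steps gave the one in free energy to within 0.8 kcal/mol in at least four cases in five: the margin to keep.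

Here: 16.7 kcal/mol plus 15.5 kcal/mol makes 32.2 kcal/mol, against 32.0 kcal/mol computed: 0.2 kcal/mol apart, inside the margin.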